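`COc1ccc([N:3]=[N+:7]=[N-:4])cc1.C1[CH:6]=[CH:9]1>>COc1ccc([N:3]2[N:7]=[N:4][C@H:9]3C[C@@H:6]23)cc1`

`CC(C)(C)[N:3]=[N+:7]=[N-:4].C1[CH:6]=[CH:9]1>>CC(C)(C)[N:3]1[N:7]=[N:4][C@@H:9]2C[C@H:6]12`

Taken from left to right as drawn, the one reaction is a 1,3-dipolar cycloaddition of an azide to an alkene and so is the other.

Same alkene on the left in both the 4-methoxyphenyl member and the tert-butyl member: a three-membered carbon ring with its double bond between C6 and C9 and a methylene as the third corner. Its partner on the left is an organic azide, a chain of three nitrogens, N3, N7 and N4, with a formal plus charge on N7 and a formal minus charge on N4. On the right of each reaction stands one bicyclic molecule: a new five-membered ring of N3, N7, N4, C9 and C6, fused to the three-membered ring along C6-C9. Two bonds form, N3-C6 and N4-C9. C6-C9 drops to a single bond, N3-N7 drops to a single bond, and the formal charges on the nitrogens are gone. The one change from member to member is the group on N3: 4-methoxyphenyl in the one, a benzene ring bound through a ring carbon with the methoxy group para to that bond; tert-butyl in the other, bound through its quaternary carbon. On the left that group sits directly on the azide end N3; on the right it sits directly on the ring nitrogen N3, the atom that carries the new bond to C6.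

The same structures, those optimised at B3LYP-D3(BJ)/def2-SVP, are used at both levels; reaction energies are ranked with their signs, the more negative being the lower, and not ranked at 1.0 kcal/mol or less apart; what is compared throughout is the electronic reaction energy in the gas phase; both reaction energies are defined alike: the difference between the separate, relaxed molecules of the two sides, with the left-hand side subtracted. The 4-methoxyphenyl member has a reaction energy of -53.7 kcal/mol at B3LYP-D3(BJ)/def2-SVP, the tert-butyl member one of -52.2 kcal/mol: a difference of 1.5 kcal/mol, and the 4-methoxyphenyl member lies lower. At B3LYP-D3(BJ)/def2-TZVP, -47.8 kcal/mol is computed as the reaction energy of the 4-methoxyphenyl member, -45.6 kcal/mol as that of the tert-butyl member; the difference comes to 2.2 kcal/mol, and the lower value belongs to the 4-methoxyphenyl member. Run the tert-butyl member's reaction forwards and the 4-methoxyphenyl member's backwards, on paper: the energy of that exchange is the tert-butyl member's reaction energy less the 4-methoxyphenyl member's. Between B3LYP-D3(BJ)/def2-SVP and B3LYP-D3(BJ)/def2-TZVP the shifts in reaction energy are +5.9 kcal/mol for the 4-methoxyphenyl member, +6.6 kcal/mol for the tert-butyl member; the difference was +1.5 kcal/mol and becomes +2.2 kcal/mol: a change of 0.7 kcal/mol. For 490 pairs from 505 reactions of the class, this change of level shifts a reaction energy by 6.8 kcal/mol and the difference within a pair by 0.4 kcal/mol, median sizes; in eight pairs out of ten the difference changes by at most 0.9 kcal/mol; of 350 pairs with a lower member at B3LYP-D3(BJ)/def2-SVP, that member is still the lower at B3LYP-D3(BJ)/def2-TZVP in 299, the other one in 1, and the call is too close in 50; this pair is part of that count. On a further pair from this class, carry the difference at B3LYP-D3(BJ)/def2-SVP over unchanged; eight times out of ten the difference at B3LYP-D3(BJ)/def2-TZVP lies within 0.9 kcal/mol of that; of the 350 ranked pairs the ranking survives in 299; single reaction energies are shifted at least twice as much, 6.8 kcal/mol against 0.4 kcal/mol in the median; whether either level is right in itself, these counts do not say. This pair: a change of 0.7 kcal/mol in the difference, within the 0.9 kcal/mol that covers eight pairs in ten; and the 4-methoxyphenyl member keeps the lower reaction energy from B3LYP-D3(BJ)/def2-SVP to B3LYP-D3(BJ)/def2-TZVP.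

How often such an estimate holds was counted on some computed cases of the class; for further cases it may hold less often.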